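`C[Si](C)(C)O[C-:6]([CH:1]=[CH2:4])[N+:8]#[C:9]C`

The bonds to be made and broken here lie along a chain of five atoms, C4, C1, C6, N8 and C9, in the reaction `C[Si](C)(C)O[C-:6]([CH:1]=[CH2:4])[N+:8]#[C:9]C>>C[Si](C)(C)O[C:6]1=[CH:1][CH2:4][C:9](C)=[N:8]1`. The step drawn here, read from left to right, is a 1,5-electrocyclisation of a C-vinyl nitrile ylide. One bond forms, C9-C4, between the two ends of that chain. C6-C1 rises to a double bond and C1-C4 drops to a single bond. Between N8 and C9 the triple bond drawn in the reactant becomes a double bond. C6 and N8 are joined by a single bond on both sides of the arrow as drawn. No atom leaves and none arrives: reactant and product hold the same atoms, and no bond to silicon or to hydrogen is touched as drawn.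

The reactant is an open chain with two formal charges, negative on C6 and positive on N8. C6 has three neighbours: C1, the inner carbon of a vinyl group whose terminal methylene end is C4; the oxygen of a trimethylsilyloxy group; and N8. N8 is bonded to C6 and C9 alone, and C9 bears a methyl group. C1 carries one hydrogen and C4 two. The methyl group on C9 and the three methyl groups on silicon stand outside the chain of five atoms.

The product is a neutral five-membered ring of four carbons and one nitrogen, closed by C9-C4. C4 is now a ring methylene between C1 and C9, and the ring holds one carbon-carbon and one carbon-nitrogen double bond, with the silyloxy group on C6 and the methyl group on C9.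

Gas phase, electronic energies, barriers from the reactant at its lowest located minimum; the geometries come from B3LYP-D3(BJ)/def2-SVP. The barrier of this step: 11.4 kcal/mol at M06-2X/def2-TZVP; 8.6 kcal/mol at ωB97M-V/def2-TZVP; the move, -2.8 kcal/mol. Of its class 39 steps are computed alike: for them that move has a median of -2.8 kcal/mol, and eight of ten lie between -3.2 kcal/mol and -2.6 kcal/mol: this step lies inside that span. Add the class's median to a barrier at M06-2X/def2-TZVP: in eight of ten or more of these steps the sum lay within 0.4 kcal/mol of the barrier at ωB97M-V/def2-TZVP; on a next step of the class allow for as much. On this step itself 11.4 kcal/mol with the median added gives 8.6 kcal/mol, 0.0 kcal/mol from the 8.6 kcal/mol at ωB97M-V/def2-TZVP: within that allowance; with nothing added the two barriers lie 2.8 kcal/mol apart; this step is one of the 39 steps counted.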